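In `N[C:4](=O)[N+:2]([O-:3])=[C:7](N)N>>N[C:4](=O)[O:3][N:2]=[C:7](N)N`, the bond C4-O3 has to be made and the bond C4-N2 has to be broken. Sorted by what happens to the bonds, this step stands with steps that start from one molecule, from a public data set, recomputed alike, in which likewise a carbon-oxygen bond forms and a carbon-nitrogen bond breaks. For the class it counts which bonds change and which of them share an atom, nothing else in the molecule; no member has more than 10 non-hydrogen atoms. The reactant is an open-chain molecule of eight non-hydrogen atoms, made up of carbon, nitrogen and oxygen, and it carries two formal charges. At its centre stands N2, which bears the formal positive charge and has three neighbours: C4, O3 and C7. O3 is a terminal oxygen bonded to N2 alone, and it bears the formal negative charge. C4 is a carbonyl carbon; besides N2, it bears a doubly bonded oxygen and an amino group. C7 is joined to N2 by a double bond and carries two amino groups. C4 and O3 are both attached to N2 and have no bond to each other in the reactant. The two bonds that change share C4, which has N2 as its partner on one side of the arrow and O3 on the other. In the product, which has no formal charges, the new bond C4-O3 makes O3 a bridging oxygen between C4 and N2, and N2 now has only O3 and C7 as neighbours. The geometries come from B3LYP-D3(BJ)/def2-SVP; the barriers, electronic energies in the gas phase, count from the minimum at the reactant end of the path. This step's barrier reads 39.5 kcal/mol at M06-2X/def2-TZVP and 38.7 kcal/mol at ωB97M-V/def2-TZVP, a move by -0.8 kcal/mol. The 145 steps of its class computed alike show -2.1 kcal/mol in the median for that change, eight of ten between -3.2 kcal/mol and +0.1 kcal/mol: this step lies inside that span. The class's median move, -2.1 kcal/mol, is smaller than the allowance, so it is the allowance that counts; for a next step of this class computed alike, add the class's median to its barrier at M06-2X/def2-TZVP and allow 2.2 kcal/mol either way for the barrier at ωB97M-V/def2-TZVP: it held in eight of ten or more of these steps. Taken as it is, this step's barrier at M06-2X/def2-TZVP misses the one at ωB97M-V/def2-TZVP by 0.8 kcal/mol; with the median added the sum reads 37.4 kcal/mol and misses by 1.3 kcal/mol: within the allowance; here the barrier at M06-2X/def2-TZVP taken as it is lies nearer than the sum. This step belongs to the 145 steps counted.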